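Start with what hangs on the reacting atoms, read straight off the drawing: `O=[C:8]1[CH:3]=[C:7](c2cccnc2)[C@H:4]1Cl>>O=[C:8]=[CH:3]/[C:7](c1cccnc1)=[CH:4]/Cl`. As drawn, from left to right, this step is an electrocyclic ring opening of a cyclobutenone to a vinylketene.

The reactant carries a four-membered ring with a carbonyl oxygen outside it. Going round the ring: C8, C3, C7, C4, and back to C8. C8 is the carbonyl carbon, and its two ring neighbours are C3 and C4. C3 carries one hydrogen and is double-bonded to C7. C7 has no hydrogen; its substituent is a pyridyl ring, attached through a ring carbon that stands two bonds from the pyridine nitrogen. C4 is the saturated corner of the ring: it bears one chlorine and one hydrogen, and it is drawn with a defined configuration, a stereocentre whose four different neighbours are C8, C7, chlorine and hydrogen. The carbonyl carbon and the pyridyl-bearing carbon are therefore both bonded directly to the chlorine-bearing carbon.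

Four bonds change, all of them between ring atoms. C8-C4 breaks. C8-C3 rises to a double bond. C7-C4 rises to a double bond. C3-C7 drops to a single bond. No new bond joins atoms that were unbonded in the reactant, and the pyridyl ring and the chlorine stay on their carbons. The product, `O=[C:8]=[CH:3]/[C:7](=[CH:4]/Cl)c1cccnc1`, is open-chain where the four-membered ring stood: what is new in it is the ketene unit at C8, and C4 is now an alkene carbon bearing its chlorine and hydrogen, no longer a stereocentre.

Barriers from the reactant at its lowest located minimum, in electronic energy, in the gas phase, on geometries optimised at B3LYP-D3(BJ)/def2-SVP. The barrier of this step: 23.5 kcal/mol at B3LYP-D3(BJ)/def2-SVP; 22.1 kcal/mol at B3LYP-D3(BJ)/def2-TZVP; the move, -1.4 kcal/mol. Eight of ten of the 578 steps of its class computed alike show a move between -2.1 kcal/mol and -0.7 kcal/mol, with a median of -1.3 kcal/mol: this step lies inside that span. What to allow for on a next step of this class computed alike: 0.8 kcal/mol around the barrier at B3LYP-D3(BJ)/def2-SVP with the class's median added, as in eight of ten or more of these steps. This step's own sum, 22.2 kcal/mol, misses its barrier at B3LYP-D3(BJ)/def2-TZVP by 0.1 kcal/mol: within the allowance.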